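The forecaster saw this reaction: `C[CH2:8]C.N/[N:2]=[CH:6]/N>>C[CH:8](C)[CH:6](N)[NH:2]N`. The forecaster thought of a carbon-hydrogen bond of the alkane adding across a carbon-nitrogen double bond. H8 would leave C8 and land on N2, while C8 would bond to C6 in the same move.

Who brings what? Partner A is `C[CH2:8]C`, which bears H8 and C8, and partner B is `N/[CH:6]=[N:2]/N`, which bears N2 and C6. Partner A has C8 as its central carbon, flanked by two methyl groups. Partner B carries an amino group on C6 and a second nitrogen on N2. C8-C6 forms, H8-N2 forms, C8-H8 breaks, and C6-N2 drops to a single bond.

What should such a move cost? The forecaster judged the four-membered arrangement to be forbidden for a thermal process. The forecaster reasoned that the alkane carbon-hydrogen bond was strong and unpolarized. It reasoned that the hydrogen had to migrate across a small ring. The forecaster thought that propane offered no conjugating group to stabilize developing charge or radical character at C8. The forecaster concluded that this intrinsic cost would outweigh the electronic effects of the substituents on partner B.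

What should the geometry look like? The forecaster expected the hydrogen to sit roughly midway between C8 and N2. C8-H8 should be stretched beyond its normal length, and C8-C6 should be long but clearly forming. The forecaster reasoned that bond formation and hydrogen transfer would run in step. It reasoned that a roughly thermoneutral reaction would put the transition state near the middle of the path.

How high is the barrier in the calculation? Energies are given in electronic energy at ωB97M-V/def2-TZVP//B3LYP-D3(BJ)/def2-SVP in the gas phase, unless something else is named, and a barrier is counted from the complex of the two partners. With the saddle point and the minima on both sides kept as optimised at B3LYP-D3(BJ)/def2-SVP, the barrier in electronic energy above the complex of the two partners in the gas phase comes to 88.2 kcal/mol at B3LYP-D3(BJ)/def2-SVP, 89.4 kcal/mol at M06-2X/def2-TZVP and 89.1 kcal/mol at ωB97M-V/def2-TZVP. The blind forecast of 62.0 kcal/mol for the barrier in electronic energy above the complex of the two partners at ωB97M-V/def2-TZVP//B3LYP-D3(BJ)/def2-SVP in the gas phase was 27.1 kcal/mol too low.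

Where is that energy spent? The electronic distortion energy of partner B at B3LYP-D3(BJ)/def2-SVP in the gas phase, 15.7 kcal/mol, is smaller than that of partner A, 45.3 kcal/mol. Next comes an electronic interaction energy of 21.6 kcal/mol between the two distorted partners at the transition state at B3LYP-D3(BJ)/def2-SVP in the gas phase.

Which pair of frontier orbitals stands closest? The gap from the HOMO of partner B to the LUMO of partner A at B3LYP-D3(BJ)/def2-SVP, 6.8 eV, is smaller than the gap from the HOMO of partner A to the LUMO of partner B at B3LYP-D3(BJ)/def2-SVP, 9.8 eV.

What do the two ends of the path give? The step as a whole has a reaction energy in electronic energy between the minima at the two ends of the path at ωB97M-V/def2-TZVP//B3LYP-D3(BJ)/def2-SVP in the gas phase that comes to -3.2 kcal/mol.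

What does the saddle point look like? It has a single imaginary frequency of 2312i cm-1, and the path has a single stage.

How long is the new carbon-carbon bond there? The product has C8-C6 measuring 1.55 Å at the product end of the path, and the optimised saddle point has C8-C6 measuring 2.34 Å at the transition state. The forecast of 2.20 Å for C8-C6 was 0.14 Å too short, which counts as a hit.

The new bond to hydrogen is the next question. The saddle point shows H8-N2 measuring 1.26 Å, and the product has H8-N2 measuring 1.02 Å at the product end of the path.

What of the breaking bond? The reactant end has C8-H8 measuring 1.10 Å at the reactant end of the path, and the saddle point has C8-H8 measuring 1.56 Å at the transition state. The forecast of 1.45 Å for C8-H8 was 0.11 Å too short.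

How far has each bond come? By bond order is meant the Wiberg bond order in the IAO basis, at B3LYP-D3(BJ)/def2-SVP. The saddle point carries a C8-C6 bond order of 0.25 at the transition state, an H8-N2 bond order of 0.44 and a C8-H8 bond order of 0.25. The old double bond shows a C6-N2 bond order of 1.13. C8-C6 stands at 26% of its change in bond order, while H8-N2 stands at 48% of its change in bond order, and C8-H8 stands at 74% of its change in bond order. By this measure, formation of C8-C6 lags behind the hydrogen transfer, rather than running in step with it as the forecaster expected.

Which bonds carry the motion over the saddle point? C8-C6 makes up 0% of the stretching of the three forming and breaking bonds in the imaginary mode, while H8-N2 makes up 43% of the stretching of the three forming and breaking bonds in the imaginary mode, and C8-H8 makes up 57% of the stretching of the three forming and breaking bonds in the imaginary mode.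

Where on the path does the saddle point stand? On average the three forming and breaking bonds stand at 49% of their change in bond order at the transition state. The blind forecast that the transition state would be central holds: the transition state is central.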